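`O=[C:5]1[CH2:1][C@@:2](c2cc(F)cc(F)c2)(C(F)(F)F)[O:4]1`

The bonds in question are C1-C5, C2-O4, C1-C2 and O4-C5, all four of them in the ring of the reactant, as the labelled reaction has it: `O=[C:5]1[CH2:1][C@@:2](c2cc(F)cc(F)c2)(C(F)(F)F)[O:4]1>>O=[C:5]=[O:4].Fc1cc(F)cc([C:2](C(F)(F)F)=[CH2:1])c1`. The step drawn here, read from left to right, is a loss of carbon dioxide from a beta-lactone ([2+2] cycloreversion to an alkene).

The reactant, `O=[C:5]1[CH2:1][C@@:2](c2cc(F)cc(F)c2)(C(F)(F)F)[O:4]1`, is a four-membered ring of three carbons and one oxygen. Going round that ring, C5 is the carbonyl carbon, with its double-bonded oxygen outside the ring and single bonds to C1 and O4. C1 is a plain methylene carbon with two hydrogens, bonded to C5 and C2. C2 carries no hydrogen: its four bonds go to C1, O4, the trifluoromethyl group and an aromatic ring. That aromatic ring is a phenyl ring with fluorine on both meta positions. C2 is a stereocentre, drawn with one defined configuration. O4 is the ring oxygen, bonded to C2 and C5.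

Two bonds break, C1-C5 and C2-O4, and they share no atom: each lies across the ring from the other. C1-C2 rises to a double bond, and O4-C5 rises to a double bond. One molecule thus gives two. The first is carbon dioxide, `O=[C:5]=[O:4]`, where C5 has double bonds to O4 and to the former carbonyl oxygen. The second is the alkene `[CH2:1]=[C:2](c1cc(F)cc(F)c1)C(F)(F)F`, where C1 is a methylene end and C2 bears the trifluoromethyl group and the aromatic ring. C2 is no longer a stereocentre. No hydrogen moves: C1 keeps its two.

Both barriers are electronic energies in the gas phase, counted from the reactant at its lowest located minimum, on geometries from B3LYP-D3(BJ)/def2-SVP. This step's barrier reads 47.8 kcal/mol at M06-2X/def2-TZVP and 47.4 kcal/mol at ωB97M-V/def2-TZVP, a move by -0.4 kcal/mol. In its class, 166 steps computed alike, the same change comes to -0.6 kcal/mol in the median and to between -1.2 kcal/mol and 0.0 kcal/mol in eight of ten: this step lies inside that span. The barrier at M06-2X/def2-TZVP with the class's median added came within 0.6 kcal/mol of the barrier at ωB97M-V/def2-TZVP in eight of ten or more of these steps: allow for as much on a next step of the class. Held against this step: the sum, 47.2 kcal/mol, lies 0.2 kcal/mol from the barrier at ωB97M-V/def2-TZVP, 47.4 kcal/mol: inside the allowance.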